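At the reactant end of the path stand two molecules, the sulfine `C[C:4](C)=[S+:9][O-:5]` and the alkyne `Clc1ccc([C:8]#[CH:1])cc1`. In the sulfine, C4 carries two methyl groups and is doubly bonded to S9; S9 bears a formal positive charge, and O5, bonded to S9, a formal negative one. In the alkyne, C8 carries the chlorophenyl ring and C1 carries the terminal hydrogen, with a triple bond between these two carbons. The product as drawn is `C[C:4]1(C)[S:9][O:5][CH:1]=[C:8]1c1ccc(Cl)cc1`. The step drawn here, read from left to right, is a 1,3-dipolar cycloaddition of a sulfine (a thiocarbonyl oxide) to an alkyne.

Setting the two sides of the drawing against each other establishes the connectivity. Two bonds form, C4-C8 and O5-C1, and they close a ring of five atoms, in the sequence C4, S9, O5, C1, C8. C4-S9 drops to a single bond. C8-C1 drops to a double bond. S9-O5 is drawn single on both sides, and the formal charges on S9 and O5 are absent from the product as drawn. The chlorophenyl ring stays on C8, now bonded to C4 with its two methyl groups, and the hydrogen stays on C1, now bonded to O5. The methyl groups and the ring are carried along unchanged in the drawing.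

The drawings give neither a height nor a position on the path; for those the discussion must turn to the calculation. What follows is electronic energy at B3LYP-D3(BJ)/def2-SVP in the gas phase, with each barrier counted from the complex of the two partners, wherever nothing else is named. By bond order is meant the Wiberg bond order in the IAO basis.

The atoms to look at are C4 with C8, and O5 with C1. In the calculation, 2% of the way along the stretch of the path in which the bonds change, the electronic energy at B3LYP-D3(BJ)/def2-SVP in the gas phase lies 10.4 kcal/mol above the complex of the two partners; C4-C8 measures 2.83 Å (bond order 0.04), O5-C1 measures 2.35 Å (0.09).

Where does the transition state lie on the way to the ring through C4, S9, O5, C1 and C8? 36% of the stretch of the path in which the bonds change lies before the transition state. Early or late is judged here by the bond orders: on average the two forming bonds have come 32% of their way at the transition state (early under 40%, late over 60%), which makes it early; the place on the way, in per cent of the stretch, is a second measure.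

How high is this summit? The calculation finds a barrier of 21.2 kcal/mol in electronic energy above the complex of the two partners at B3LYP-D3(BJ)/def2-SVP in the gas phase. Beside that value stands a barrier of 30.0 kcal/mol in electronic energy above the complex of the two partners at ωB97M-V/def2-TZVP//B3LYP-D3(BJ)/def2-SVP in the gas phase. Along the path the bonds change in one stage.

On the far side of the transition state, the same four atoms, C4, C8, O5 and C1, remain the ones to look at. Then, 76% of the way along the stretch of the path in which the bonds change, the electronic energy at B3LYP-D3(BJ)/def2-SVP in the gas phase lies 9.8 kcal/mol below the complex of the two partners; C4-C8 measures 2.02 Å (bond order 0.72), O5-C1 measures 1.41 Å (1.00). The path goes on beyond the point at 76% of that stretch: the energy there is still 37.5 kcal/mol above the minimum at the product end of the path. The calculation gives a reaction energy that comes to -47.3 kcal/mol in electronic energy between the minima at the two ends of the path at B3LYP-D3(BJ)/def2-SVP in the gas phase. The def2-SVP basis is too small for the bonds of oxidised sulfur. B3LYP-D3(BJ)/def2-SVP puts this step's reaction energy too low: on the same geometries ωB97M-V/def2-TZVP gives -39.1 kcal/mol.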